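Start with what is drawn. The reactant `C=[C:1]([C:2](N)=O)[CH2:4][N:6](C)O` has a terminal alkene whose inner carbon, C1, carries two groups. One is a primary amide joined through its carbonyl carbon C2. The other is the methylene C4, and C4 is bonded to the nitrogen N6, which also bears a methyl group and a hydroxyl group. The products are `C=[C:1]=[CH2:4]` and `C[N:6](O)[C:2](N)=O`. To get there, N6-C2 forms, C2-C1 breaks and C4-N6 breaks, while C4-C1 rises to a double bond. The amide carbon ends up on the nitrogen, and the three carbons that are left make up the second product. The atoms C1, C2, N6 and C4 close a ring of four at the transition state.

What would one expect from these structures alone? The forecaster reasoned that N6 would act as the nucleophile and that C2 would be the only electrophile within its reach. It reasoned that the new bond to C2 should be built up before anything is given up. The forecaster thought that C2-C1 would lengthen only after that, since its electrons should go into the new double bond from C1 to C4. That new double bond was expected to push N6 off C4, so C2-C1 should change before C4-N6. The forecaster concluded that bond making followed by bond breaking through one saddle point would give a path in two stages. The forecaster judged that the transition state would sit within the bond-breaking part and would therefore be late. As to the height, the forecaster argued that the loss of a carbon-carbon bond, the cumulated double bonds of the product and the small ring should make the step costly. It thought that the nucleophilic nitrogen and the product with two nitrogens on its carbonyl group would offset some of that cost.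

Now the path itself, from the reactant end. Two conventions apply throughout: the level is B3LYP-D3(BJ)/def2-SVP in the gas phase and the energies are given in electronic energy, unless something else is named; a barrier is counted from the minimum at the reactant end of the path. Also, the charges are IAO charges and the bond orders are of Wiberg's kind, in the IAO basis.

The place to look on the way up is the gap between the nitrogen and the amide carbon, next to the two bonds that have to go. 24% into the stretch of the path in which the bonds change, the electronic energy at B3LYP-D3(BJ)/def2-SVP in the gas phase stands at 26.5 kcal/mol above the minimum at the reactant end of the path; N6-C2 is 1.93 Å long (bond order 0.32), C2-C1 is 1.53 Å long (0.91), C4-N6 is 1.49 Å long (0.96).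

The next thing to check is how the same three bonds stand at the top of the profile. 71% into that stretch the energy stands at 75.0 kcal/mol; N6-C2 is 1.56 Å long (bond order 0.80), C2-C1 is 1.97 Å long (0.40), C4-N6 is 2.06 Å long (0.38). On where the saddle point lies, the blind forecast that the transition state would be late holds: judged by how far the bond changes have come, the transition state is late.

How high is the top? The path has a 75.0 kcal/mol barrier in electronic energy above the minimum at the reactant end of the path at B3LYP-D3(BJ)/def2-SVP in the gas phase. A single-point energy on the same geometries gives a 77.4 kcal/mol barrier in electronic energy above the minimum at the reactant end of the path at ωB97M-V/def2-TZVP//B3LYP-D3(BJ)/def2-SVP in the gas phase. The blind forecast of 40.0 kcal/mol for the barrier in electronic energy above the minimum at the reactant end of the path at B3LYP-D3(BJ)/def2-SVP in the gas phase came out 35.0 kcal/mol too low.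

Do the bonds change one after the other? For the bond that is made and the carbon-carbon bond that is given up, along the path N6-C2 changes before C2-C1. Regarding the two bonds that are given up, the blind forecast that C2-C1 would change before C4-N6 along the path stays open: the calculation does not settle it. For the overall shape of the profile, the forecast that the path would run in two stages does not hold: the path has a single stage.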